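A: In `CCC(=O)[C:10]1=[CH:7][CH2:6][S:1](=O)(=O)[CH2:8][CH:9]=[C:2]1C` the ring as drawn has seven members: S1, C6, C7, C10, C2, C9 and C8. S1 carries two oxygens and has the methylene carbons C6 and C8 as neighbours.

B: And what stands next to those methylene carbons?

A: C6 is joined to C7, which shares a double bond with C10, and C10 carries the propanoyl group. C8 is joined to C9, which shares a double bond with C2, and C2 carries a methyl group. C10 and C2 are linked by a single bond as drawn.

B: Write the step out.

A: As drawn, the step is `CCC(=O)[C:10]1=[CH:7][CH2:6][S:1](=O)(=O)[CH2:8][CH:9]=[C:2]1C>>CCC(=O)/[C:10]([CH:7]=[CH2:6])=[C:2](\C)[CH:9]=[CH2:8].O=[S:1]=O`.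

B: What has to change between the two sides?

A: Two bonds break, C6-S1 and C8-S1, and S1 leaves with its two oxygens. C6-C7 rises to a double bond, C9-C8 rises to a double bond and C10-C2 rises to a double bond. C7-C10 drops to a single bond, and C2-C9 drops to a single bond.

B: Does C6-S1 give way ahead of C8-S1, or do they go in the same motion? And what do the propanoyl group on C10 and the methyl group on C2 do to that?

A: Those questions stay open here. The step drawn here, read from left to right, is a cheletropic loss of sulfur dioxide from a 2,7-dihydrothiepine 1,1-dioxide to a hexa-1,3,5-triene whose middle double bond is cis along the chain. In the triene that forms, the chain runs cis through the middle double bond, so the two other groups on that bond, one of them a methyl group, stand cis to each other; whether the bond is labelled E or Z depends only on the priority ranks of its groups.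

B: At which level were the geometries found?

A: The saddle point and the minima on both sides were optimised at B3LYP-D3(BJ)/def2-SVP, and each further level is a single point on those geometries. The level is B3LYP-D3(BJ)/def2-SVP in the gas phase and the energies are given in electronic energy, unless something else is named; a barrier is counted from the reactant at its lowest located minimum.

B: How high is the barrier there, and what is the reaction energy?

A: The step shows a barrier in electronic energy above the reactant at its lowest located minimum at B3LYP-D3(BJ)/def2-SVP in the gas phase that comes to 24.3 kcal/mol. Beside it stands a reaction energy in electronic energy between the separate, relaxed molecules of the two sides at B3LYP-D3(BJ)/def2-SVP in the gas phase that comes to 17.8 kcal/mol.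

B: Now take the dispersion term away and use B3LYP/def2-SVP. What does the step show?

A: The calculation arrives at a barrier in electronic energy above the reactant at its lowest located minimum at B3LYP/def2-SVP//B3LYP-D3(BJ)/def2-SVP in the gas phase that comes to 23.2 kcal/mol. With it comes a reaction energy in electronic energy between the separate, relaxed molecules of the two sides at B3LYP/def2-SVP//B3LYP-D3(BJ)/def2-SVP in the gas phase that comes to 9.5 kcal/mol. At B3LYP-D3(BJ)/def2-SVP, in electronic energy, the D3(BJ) dispersion term raises the barrier, counted from the reactant at its lowest located minimum, by 1.1 kcal/mol.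

B: Put the dispersion term back and change the basis set. What does B3LYP-D3(BJ)/6-31G(d) give?

A: This step then has a barrier in electronic energy above the reactant at its lowest located minimum at B3LYP-D3(BJ)/6-31G(d)//B3LYP-D3(BJ)/def2-SVP in the gas phase that comes to 26.6 kcal/mol. Next comes a reaction energy in electronic energy between the separate, relaxed molecules of the two sides at B3LYP-D3(BJ)/6-31G(d)//B3LYP-D3(BJ)/def2-SVP in the gas phase that comes to 21.2 kcal/mol. In electronic energy in the gas phase, the change from B3LYP-D3(BJ)/def2-SVP to B3LYP-D3(BJ)/6-31G(d)//B3LYP-D3(BJ)/def2-SVP raises the barrier, counted from the reactant at its lowest located minimum, by 2.3 kcal/mol.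

B: On to another functional, M06-2X/6-311+G(d,p).

A: On the same geometries the loss of sulfur dioxide shows a barrier in electronic energy above the reactant at its lowest located minimum at M06-2X/6-311+G(d,p)//B3LYP-D3(BJ)/def2-SVP in the gas phase that comes to 35.0 kcal/mol. Beside it stands a reaction energy in electronic energy between the separate, relaxed molecules of the two sides at M06-2X/6-311+G(d,p)//B3LYP-D3(BJ)/def2-SVP in the gas phase that comes to 22.2 kcal/mol. In electronic energy in the gas phase, the change from B3LYP-D3(BJ)/def2-SVP to M06-2X/6-311+G(d,p)//B3LYP-D3(BJ)/def2-SVP raises the barrier, counted from the reactant at its lowest located minimum, by 10.7 kcal/mol.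

B: And ωB97X-D/6-311+G(d,p), which has the same basis set?

A: There the step has a barrier in electronic energy above the reactant at its lowest located minimum at ωB97X-D/6-311+G(d,p)//B3LYP-D3(BJ)/def2-SVP in the gas phase that comes to 35.6 kcal/mol. With it comes a reaction energy in electronic energy between the separate, relaxed molecules of the two sides at ωB97X-D/6-311+G(d,p)//B3LYP-D3(BJ)/def2-SVP in the gas phase that comes to 20.2 kcal/mol. In electronic energy in the gas phase, the change from B3LYP-D3(BJ)/def2-SVP to ωB97X-D/6-311+G(d,p)//B3LYP-D3(BJ)/def2-SVP raises the barrier, counted from the reactant at its lowest located minimum, by 11.3 kcal/mol.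

B: That leaves PBE0-D3(BJ)/def2-TZVP.

A: The calculation ends on a barrier in electronic energy above the reactant at its lowest located minimum at PBE0-D3(BJ)/def2-TZVP//B3LYP-D3(BJ)/def2-SVP in the gas phase that comes to 38.3 kcal/mol. Next comes a reaction energy in electronic energy between the separate, relaxed molecules of the two sides at PBE0-D3(BJ)/def2-TZVP//B3LYP-D3(BJ)/def2-SVP in the gas phase that comes to 32.0 kcal/mol. In electronic energy in the gas phase, the change from B3LYP-D3(BJ)/def2-SVP to PBE0-D3(BJ)/def2-TZVP//B3LYP-D3(BJ)/def2-SVP raises the barrier, counted from the reactant at its lowest located minimum, by 14.0 kcal/mol.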